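`CO[C:7]([C:6](C)=[CH2:9])=[CH2:3].[CH2:5]=[O:1]>>CO[C:7]1=[C:6](C)[CH2:9][O:1][CH2:5][CH2:3]1`

`CC[C:7]([C:6](C)=[CH2:9])=[CH2:3].[CH2:5]=[O:1]>>CC[C:7]1=[C:6](C)[CH2:9][O:1][CH2:5][CH2:3]1`

Read from left to right, both reactions drawn here are of one class: each is a hetero-Diels-Alder reaction of a diene with a heterodienophile.

Same in both, the methoxy member and the ethyl member: formaldehyde, with C5 double-bonded to O1, adds across a four-carbon diene of C3, C7, C6 and C9, whose double bonds are C3-C7 and C6-C9. C6 carries a methyl group. Two bonds form: C3-C5 and C9-O1. No bond breaks as drawn. C3-C7 drops to a single bond. C6-C9 drops to a single bond. C5-O1 drops to a single bond. C7-C6 rises to a double bond. The one group that changes sits on C7: a methoxy group, attached through its oxygen, in the methoxy member, and an ethyl group in the ethyl member. C7 takes part in neither new bond; it is next to C3, which does. Each product is a six-membered ring of C3, C7, C6, C9, O1 and C5, with one ring oxygen, and the group on C7 stands at the ring double bond.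

The numbers compared are electronic energies at B3LYP-D3(BJ)/def2-SVP; gaps of 1.0 kcal/mol or less are left uncalled; a barrier means, for both members, the height above the separated molecules; both media are asked on one set of geometries, optimised in the gas phase.

The methoxy member's barrier stands at 15.3 kcal/mol and the ethyl member's at 16.7 kcal/mol in the gas phase, a gap of 1.4 kcal/mol with the methoxy member as the lower.

The barriers in a conductor-like polarizable continuum model of toluene are 14.5 kcal/mol for the methoxy member and 16.7 kcal/mol for the ethyl member; between the two lies a gap of 2.2 kcal/mol, the methoxy member being the lower.

The methoxy member's barrier moves by -0.8 kcal/mol from the gas phase to the conductor-like model of toluene, the ethyl member's by 0.0 kcal/mol; the ethyl member's barrier less the methoxy member's makes a gap of +1.4 kcal/mol before the change and of +2.2 kcal/mol after, a move of 0.8 kcal/mol.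

Across 507 counted pairs of 515 reactions in this class, a gap moves by 0.3 kcal/mol in the median where a barrier moves by 0.5 kcal/mol (sizes alone), and by 0.7 kcal/mol or less in eight pairs of ten; counted over the 355 pairs whose gap is called in the gas phase: the same order in the conductor-like model of toluene in 337, the other order in none, too close to call in 18; this pair is one of those counted.

Should a further pair of this class come up, the gap in the conductor-like model of toluene is usually found within 0.7 kcal/mol of the gap in the gas phase; a single barrier moves further, though by less than twice as much: 0.5 kcal/mol in the median against 0.3 kcal/mol; these numbers are on the change of medium alone, not on how true the continuum model is.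

Here the gap moves by 0.8 kcal/mol and so lies beyond the 0.7 kcal/mol that eight of ten keep; the pair's order holds: the methoxy member has the lower barrier in the gas phase and in the conductor-like model of toluene.

How often such an estimate holds was counted on some computed cases of the class; for further cases it may hold less often.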